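`CC[C@:7]1(C)[CH2:5][CH:6]=[N:9]1`

Across five molecules that differ in the group on C7, how high is the barrier of the one step they share, and which other computed quantity goes with it?

The position that varies is C7, and the groups tried there are ethyl (`CC[C@]1(C)CC=N1`), cyano (`C[C@@]1(C#N)CC=N1`), 4-acetylphenyl (`CC(=O)c1ccc([C@]2(C)CC=N2)cc1`), methoxy (`CO[C@@]1(C)CC=N1`) and phenyl (`C[C@]1(c2ccccc2)CC=N1`). Each reactant is a four-membered ring of three carbons and one nitrogen, with one carbon-nitrogen double bond. In every member a methyl group stands beside the varied group on the same ring carbon. Labelled for the ethyl member, the reaction is `CC[C@:7]1(C)[CH2:5][CH:6]=[N:9]1>>CC/[C:7](C)=[N:9]\[CH:6]=[CH2:5]`, and the labels C5, C6, C7 and N9 name the same ring positions in all five. One bond breaks, C5-C7, and the ring opens to a chain. In the drawn product, C5-C6 rises to a double bond, N9-C7 rises to a double bond, and C6-N9 drops to a single bond.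

The varied group sits directly on C7, one end of the breaking bond. C5, C6 and N9 carry the same atoms in every member. By the atom that joins the group to C7, the members fall into two sets: methoxy joins through oxygen, while ethyl, cyano, phenyl and 4-acetylphenyl join through carbon. Within the carbon set, ethyl offers a saturated carbon, cyano a carbon triple-bonded to nitrogen, and phenyl and 4-acetylphenyl a carbon of a six-membered ring. The 4-acetylphenyl group carries its acetyl group on the ring carbon opposite that point of attachment.

How high, then, is the barrier in each member? The level is ωB97M-V/def2-TZVP//B3LYP-D3(BJ)/def2-SVP in the gas phase and the energies are given in electronic energy, unless something else is named; a barrier is counted from the reactant at its lowest located minimum. The lowest barrier in electronic energy above the reactant at its lowest located minimum at ωB97M-V/def2-TZVP//B3LYP-D3(BJ)/def2-SVP in the gas phase in the series is 35.0 kcal/mol, for the methoxy member. For the saturated carbon and the triple-bonded carbon, the barrier in electronic energy above the reactant at its lowest located minimum at ωB97M-V/def2-TZVP//B3LYP-D3(BJ)/def2-SVP in the gas phase for the ethyl member, 37.6 kcal/mol, is higher than that for the cyano member, 36.4 kcal/mol. Turning to the unsubstituted ring, the calculation has a 37.4 kcal/mol barrier in electronic energy above the reactant at its lowest located minimum at ωB97M-V/def2-TZVP//B3LYP-D3(BJ)/def2-SVP in the gas phase for the phenyl member. The ring with its acetyl group comes to a 37.6 kcal/mol barrier in electronic energy above the reactant at its lowest located minimum at ωB97M-V/def2-TZVP//B3LYP-D3(BJ)/def2-SVP in the gas phase for the 4-acetylphenyl member. The five members span a range of 2.6 kcal/mol between the lowest and the highest value of the barrier in electronic energy above the reactant at its lowest located minimum at ωB97M-V/def2-TZVP//B3LYP-D3(BJ)/def2-SVP in the gas phase in the series.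

How far has the breaking bond come at the transition state? Bond orders are Wiberg bond orders in the IAO basis, at B3LYP-D3(BJ)/def2-SVP. As for the place on the path, the transition state is central in all five members. C5-C7 has made 48% of its change in bond order at the transition state of the ethyl member, and C5-C7 has made 48% of its change in bond order at the transition state of the cyano member. C5-C7 has made 50% of its change in bond order at the transition state of the 4-acetylphenyl member, C5-C7 has made 51% of its change in bond order at the transition state of the methoxy member, and C5-C7 has made 49% of its change in bond order at the transition state of the phenyl member.

The distance itself is the next quantity, and the optimised structures have C5-C7 measuring 2.17 Å at the transition state of the ethyl member and C5-C7 measuring 2.15 Å at the transition state of the cyano member. The other three have C5-C7 measuring 2.17 Å at the transition state of the 4-acetylphenyl member, C5-C7 measuring 2.17 Å at the transition state of the methoxy member and C5-C7 measuring 2.17 Å at the transition state of the phenyl member.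

Now the energy of the whole step, from the ring to the open chain. Opening the ring with ethyl on C7 comes out at a reaction energy of -4.0 kcal/mol in electronic energy between the separate, relaxed molecules of the two sides at ωB97M-V/def2-TZVP//B3LYP-D3(BJ)/def2-SVP in the gas phase for the ethyl member. With the cyano group there, the calculation arrives at a reaction energy of -5.6 kcal/mol in electronic energy between the separate, relaxed molecules of the two sides at ωB97M-V/def2-TZVP//B3LYP-D3(BJ)/def2-SVP in the gas phase for the cyano member. The ring bearing the acetyl group stands at a reaction energy of -3.8 kcal/mol in electronic energy between the separate, relaxed molecules of the two sides at ωB97M-V/def2-TZVP//B3LYP-D3(BJ)/def2-SVP in the gas phase for the 4-acetylphenyl member. The group joined through oxygen has a reaction energy of -10.1 kcal/mol in electronic energy between the separate, relaxed molecules of the two sides at ωB97M-V/def2-TZVP//B3LYP-D3(BJ)/def2-SVP in the gas phase for the methoxy member. Phenyl, finally, shows a reaction energy of -4.6 kcal/mol in electronic energy between the separate, relaxed molecules of the two sides at ωB97M-V/def2-TZVP//B3LYP-D3(BJ)/def2-SVP in the gas phase for the phenyl member. Does the reaction energy go along with the barrier here? Among the five members, in every pair that differs in both, the lower barrier in electronic energy above the reactant at its lowest located minimum at ωB97M-V/def2-TZVP//B3LYP-D3(BJ)/def2-SVP in the gas phase goes with the lower reaction energy between the separate, relaxed molecules of the two sides.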